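`N#Cc1ccc([C@@:2]2(c3ccccc3)[CH2:9][C:6](=O)[O:5]2)cc1`

Bonds to account for are C9-C6, C2-O5, C9-C2 and O5-C6, all four of them in the ring of the reactant, as the labels show in `N#Cc1ccc([C@@:2]2(c3ccccc3)[CH2:9][C:6](=O)[O:5]2)cc1>>N#Cc1ccc([C:2](c2ccccc2)=[CH2:9])cc1.O=[C:6]=[O:5]`. As drawn, from left to right, this step is a loss of carbon dioxide from a beta-lactone ([2+2] cycloreversion to an alkene). The reactant has a four-membered lactone ring made of C2, C9, C6 and O5, and each ring atom carries something different. C2 is a quaternary carbon: it is bonded to O5 and C9 inside the ring and carries two aryl groups outside it, a plain phenyl ring and a phenyl ring with a cyano group para to the point of attachment. Those four substituents are all different, and C2 is a stereocentre, drawn with a defined configuration. C9 is the ring methylene, with two hydrogens, bonded to C2 and C6. C6 is the carbonyl carbon of the lactone: it has a double bond to its exocyclic oxygen and single bonds to O5 and C9. O5 is the ring oxygen, bonded to C6 and C2. Both aryl rings and the cyano group stand outside the set of changing bonds. C9-C6 breaks, and C2-O5 breaks. These are opposite edges of the ring, sharing no atom, so the ring comes apart into two fragments. C9-C2 rises to a double bond, and O5-C6 rises to a double bond. The products are a diaryl alkene, in which C2 now bears the two aryl groups and a double bond to the methylene end C9, its stereocentre gone, and carbon dioxide, in which C6 has double bonds to O5 and to the old carbonyl oxygen. The geometries come from B3LYP-D3(BJ)/def2-SVP; the barriers, electronic energies in the gas phase, count from the reactant at its lowest located minimum. 29.9 kcal/mol at B3LYP/def2-SVP, 28.5 kcal/mol at B3LYP-D3(BJ)/def2-SVP: this step's barrier moves by -1.4 kcal/mol between the two. Over 166 steps of the class, computed alike, that change has a median of -0.8 kcal/mol; its middle eight tenths run from -1.3 kcal/mol to -0.5 kcal/mol: this step lies under the lower end of that span. A next step of this class computed alike: its barrier at B3LYP/def2-SVP plus the class's median, give or take 0.5 kcal/mol, is what to expect at B3LYP-D3(BJ)/def2-SVP: it held in eight of ten or more of these steps. For this step the sum is 29.1 kcal/mol and the barrier at B3LYP-D3(BJ)/def2-SVP 28.5 kcal/mol: 0.6 kcal/mol apart, outside the allowance.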